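On seeing the structures, the forecaster thought of a four-centre addition of a carbon-oxygen single bond across an alkene. The drawn reaction is `C/[CH:1]=[CH:7]\C.N#[C:2][O:9]O>>C[CH:1]([O:9]O)[CH:7](C)[C:2]#N`. Read off the structures, C7-C2 forms and C1-O9 forms, while O9-C2 breaks, so the cyano group and the hydroperoxy group end on neighbouring carbons of the former alkene. The reacting atoms C1, C7, C2 and O9 close a ring of four atoms at the transition state. For naming, partner A is `N#[C:2][O:9]O`, which bears C2 and O9, and partner B is `C/[CH:1]=[CH:7]\C`, which bears C1 and C7.

The forecaster reasoned that a ring of this topology would be a disfavoured arrangement for a synchronous exchange of bonds. It expected some relief from charge separation, with the alkene expected to push electron density toward the cyano carbon as the oxygen swung across to the other alkene carbon. The forecaster argued that the bond to be given up was still a full single bond and that the cyano carbon would have to pass through a bent geometry. It also reasoned that the isolated molecules would offer nothing to steady a polarised structure, so a high barrier was expected. On geometry, the forecaster assumed that the cyano carbon should be mostly detached from oxygen before it could reach the alkene, so the breaking bond was expected to be well stretched. The new carbon-carbon bond should, in the forecaster's view, still be long at that point. The forecaster judged that the breaking would be substantial while the new bonds were partly made, and that the reaction should release energy, so it guessed a central transition state.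

The geometry comes before the energy. At the start of the path the cyano carbon is bound to oxygen, with O9-C2 measuring 1.29 Å at the reactant end of the path. The optimised saddle point has O9-C2 measuring 1.54 Å at the transition state. For this breaking bond, the forecast of 1.90 Å for O9-C2 is 0.36 Å longer than the calculated value. The new carbon-carbon contact is the next question: the same structure shows C7-C2 measuring 1.64 Å, and the path ends with C7-C2 measuring 1.47 Å at the product end of the path. The blind forecast of 2.15 Å for C7-C2 at the transition state is 0.51 Å longer than the calculated value. The remaining side of the ring is the carbon-oxygen contact at C1, and here C1-O9 at the transition state, 1.99 Å, is longer than O9-C2, 1.54 Å.

How far each bond has come is a matter of bond orders; bond orders are Wiberg bond orders in the IAO basis and charges are IAO charges, at B3LYP-D3(BJ)/def2-SVP. In these terms C7-C2 stands at 71% of its change in bond order at the transition state, whereas C1-O9 stands at 39% of its change in bond order and O9-C2 stands at 41% of its change in bond order. The alkene bond itself is left with a C7-C1 bond order of 1.17. As for the sequence, along the path C7-C2 changes before C1-O9, and along the path C7-C2 changes before O9-C2. Electron density has moved between the molecules as well: partner B has given up 0.34 e of charge at the transition state. The frontier orbitals of the two molecules can be set beside this, since the gap from the HOMO of partner A to the LUMO of partner B at B3LYP-D3(BJ)/def2-SVP, 9.3 eV, is larger than the gap from the HOMO of partner B to the LUMO of partner A at B3LYP-D3(BJ)/def2-SVP, 4.3 eV. Averaging over the ring, on average the three forming and breaking bonds stand at 50% of their change in bond order at the transition state. Regarding the position of the saddle point on the path, the blind forecast that the transition state would be central holds: the transition state is central.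

The height of the saddle point remains. For the energies, the level is ωB97M-V/def2-TZVP//B3LYP-D3(BJ)/def2-SVP in the gas phase and the energies are given in electronic energy, unless something else is named; a barrier is counted from the separated molecules. Splitting the geometry-level barrier into its parts, the calculation finds that the electronic distortion energy of partner A at B3LYP-D3(BJ)/def2-SVP in the gas phase, 43.4 kcal/mol, is larger than that of partner B, 20.8 kcal/mol. Against these costs stands an electronic interaction energy of -34.2 kcal/mol between the two distorted partners at the transition state at B3LYP-D3(BJ)/def2-SVP in the gas phase. The result at the level of the geometry is a barrier in electronic energy above the separated molecules at B3LYP-D3(BJ)/def2-SVP in the gas phase that comes to 30.1 kcal/mol. The single-point energy on the same structure yields a barrier in electronic energy above the separated molecules at ωB97M-V/def2-TZVP//B3LYP-D3(BJ)/def2-SVP in the gas phase that comes to 36.6 kcal/mol. Set against that number, the blind forecast of 40.0 kcal/mol for the barrier in electronic energy above the separated molecules at ωB97M-V/def2-TZVP//B3LYP-D3(BJ)/def2-SVP in the gas phase lies 3.4 kcal/mol over the calculated value.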